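Here is the step as drawn: `C/[C:9]([CH3:7])=[CH:3]/[N-:8][N+:1]#[C:10]c1ccc(C(F)(F)F)cc1>>C[C:9](=[CH2:7])/[CH:3]=[N:8]\[N:1]=[CH:10]\c1ccc(C(F)(F)F)cc1`. On the left, C9 carries two methyl groups, and C7 is one of them, with H7 among its hydrogens. C9 is double-bonded to C3, a carbon with one hydrogen, and C3 is attached to N8 of the dipole. At the far end of the dipole, C10 carries an aromatic ring with a trifluoromethyl group para to it. Reading across the arrow, H7-C7 breaks and H7-C10 forms. C7-C9 rises to a double bond, C9-C3 drops to a single bond, and C3-N8 rises to a double bond. N1-C10, drawn triple on the left, is drawn double on the right.

As drawn, from left to right, this step is a [1,6] shift of hydrogen from a methyl group, cis to the dipole on the far carbon of the vinyl group, to the nitrile carbon of an N-vinyl nitrile imine, giving an azine. This shift is one of two rival steps of this nitrile imine, and this record does not show it to beat the other, ring closure to a 4H-pyrazole.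

How high is the climb for this hydrogen? And how does that figure move with the kind of energy, the method and the solvent? To start with one fixed yardstick, energies are given in electronic energy at ωB97M-V/def2-TZVP//B3LYP-D3(BJ)/def2-SVP in the gas phase and a barrier is counted from the reactant at its lowest located minimum, unless something else is named. The hydrogen transfer faces a 25.7 kcal/mol barrier at ωB97M-V/def2-TZVP//B3LYP-D3(BJ)/def2-SVP in the gas phase, in electronic energy, above the reactant at its lowest located minimum.

Zero-point energy comes next, and the step then shows a 23.2 kcal/mol barrier at ωB97M-V/def2-TZVP//B3LYP-D3(BJ)/def2-SVP in the gas phase, in electronic energy with zero-point energy, above the reactant at its lowest located minimum. At B3LYP-D3(BJ)/def2-SVP in the gas phase, electronic energy with zero-point energy in place of electronic energy lowers the barrier, counted from the reactant at its lowest located minimum, by 2.5 kcal/mol. Enthalpy brings a 22.3 kcal/mol barrier at ωB97M-V/def2-TZVP//B3LYP-D3(BJ)/def2-SVP in the gas phase, in enthalpy, above the reactant at its lowest located minimum. At B3LYP-D3(BJ)/def2-SVP in the gas phase, enthalpy in place of electronic energy lowers the barrier, counted from the reactant at its lowest located minimum, by 3.4 kcal/mol.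

The free energy of activation is the gap in Gibbs free energy between the saddle point and the reactant, the quantity that a rate constant hangs on. The calculation puts it at a 26.3 kcal/mol barrier at ωB97M-V/def2-TZVP//B3LYP-D3(BJ)/def2-SVP in the gas phase, in free energy (harmonic, 1 atm), above the reactant at its lowest located minimum. A change of standard state leaves a 26.3 kcal/mol barrier at ωB97M-V/def2-TZVP//B3LYP-D3(BJ)/def2-SVP in the gas phase, in free energy (harmonic, 1 M), above the reactant at its lowest located minimum. Handling the low modes separately brings a 25.1 kcal/mol barrier at ωB97M-V/def2-TZVP//B3LYP-D3(BJ)/def2-SVP in the gas phase, in free energy (low modes after Grimme, 1 atm), above the reactant at its lowest located minimum. With both choices made, the step stands at a 25.1 kcal/mol barrier at ωB97M-V/def2-TZVP//B3LYP-D3(BJ)/def2-SVP in the gas phase, in free energy (low modes after Grimme, 1 M), above the reactant at its lowest located minimum. At B3LYP-D3(BJ)/def2-SVP in the gas phase, free energy (low modes after Grimme, 1 M) in place of electronic energy moves the barrier, counted from the reactant at its lowest located minimum, by 0.6 kcal/mol: the two values count as about the same.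

Now hold the structures fixed and swap the method. One set of structures, the saddle point and the minima on both sides as optimised at B3LYP-D3(BJ)/def2-SVP, gives a barrier in electronic energy above the reactant at its lowest located minimum in the gas phase of 25.6 kcal/mol at B3LYP-D3(BJ)/def2-SVP, 27.4 kcal/mol at B3LYP/6-31G(d), 25.4 kcal/mol at ωB97X-D/def2-SVP and 25.7 kcal/mol at ωB97M-V/def2-TZVP. Set against the method that made the geometries, the other two methods compare like this. In electronic energy in the gas phase, the change from B3LYP-D3(BJ)/def2-SVP to B3LYP/6-31G(d)//B3LYP-D3(BJ)/def2-SVP raises the barrier, counted from the reactant at its lowest located minimum, by 1.8 kcal/mol. In electronic energy in the gas phase, the change from B3LYP-D3(BJ)/def2-SVP to ωB97X-D/def2-SVP//B3LYP-D3(BJ)/def2-SVP moves the barrier, counted from the reactant at its lowest located minimum, by 0.2 kcal/mol: the two values count as about the same.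

Solvent comes last, with two continuum models for each of two solvents. The first solvent goes in like this: going from the gas phase to a conductor-like polarizable continuum model of acetonitrile at B3LYP-D3(BJ)/def2-SVP, in electronic energy, moves the barrier, counted from the reactant at its lowest located minimum, by 0.6 kcal/mol: the two values count as about the same, and going from the gas phase to the SMD (solvation model based on density) continuum model of acetonitrile at B3LYP-D3(BJ)/def2-SVP, in electronic energy, moves the barrier, counted from the reactant at its lowest located minimum, by 0.2 kcal/mol: the two values count as about the same. The second solvent gets the same treatment: going from the gas phase to a conductor-like polarizable continuum model of toluene at B3LYP-D3(BJ)/def2-SVP, in electronic energy, moves the barrier, counted from the reactant at its lowest located minimum, by 0.3 kcal/mol: the two values count as about the same, and going from the gas phase to the SMD (solvation model based on density) continuum model of toluene at B3LYP-D3(BJ)/def2-SVP, in electronic energy, moves the barrier, counted from the reactant at its lowest located minimum, by 0.4 kcal/mol: the two values count as about the same.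

Where does all this lead? The path ends at the azine `[CH2:7]=[C:9](C)/[CH:3]=[N:8]\[N:1]=[CH:10]\c1ccc(C(F)(F)F)cc1`, with the former H7 on C10. The step shows a -23.7 kcal/mol reaction energy at B3LYP-D3(BJ)/def2-SVP in the gas phase, in electronic energy, between the minima at the two ends of the path. The step has a -30.6 kcal/mol reaction energy at ωB97M-V/def2-TZVP//B3LYP-D3(BJ)/def2-SVP in the gas phase, in electronic energy, between the minima at the two ends of the path.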